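Let us begin with the drawn structures, all on the board at once: `CC([C@H]1C[C@H]2C(=CC(=O)C[C@]2(C)CC1)C)(C)[OH:8].c1n(cc[n+:2]1[C:4](=O)C)C.C[C:6]([O-:7])=O>>CC(C)([C@H]1C[C@@H]2[C@@](CC(=O)C=C2C)(C)CC1)[O:8][C:4](=O)C.[OH:7][C:6](C)=O.n1(C)cc[n:2]c1`. On the left stand three species. The substrate `C([OH:8])(C)([C@H]1C[C@H]2C(C)=CC(C[C@@]2(CC1)C)=O)C` has two fused six-membered rings. Its side chain is a tertiary alcohol, with O8 bonded to H8. The acetyl methylimidazolium `C[C:4](=O)[n+:2]1cn(cc1)C` holds its acetyl carbon C4 on the ring nitrogen N2, and we draw the positive charge on N2. The acetate `[O-:7][C:6](=O)C` carries its negative charge on O7. On the right we see O8 bonded to C4, O7 bonded to the former H8, and the methylimidazole on its own. We read off that O8-C4 forms and H8-O7 forms, while C4-N2 breaks and O8-H8 breaks.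

The step is an acyl transfer from an acyl imidazolium ion to an alcohol, with a carboxylate taking the proton.

The forecaster was given the structures, the bonds that change, the method and the questions, and no number. The forecaster reasoned that the positive ring would make the acetyl methylimidazolium a very strong acylating agent. It reasoned that the neutral ring should be an excellent leaving group. The forecaster expected the acetate to lift the nucleophilicity of the alcohol by pulling on its proton. It assumed that C4-N2 would begin long and weak and would need to stretch only moderately. The forecaster argued that a tightly bound ion pair in the gas phase should lose electrostatic stabilization as charge is neutralized. That loss should raise the barrier. It judged that the fully substituted carbon next to O8 should add a real but limited penalty. The forecaster concluded that these points gave one estimate for the barrier. It reasoned that a good leaving group and a strongly activated nucleophile should leave both partial bonds at C4 long compared with normal single bonds but not extremely so. It expected O8-C4 to be slightly the shorter of the two.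

Now we bring in the calculation. Both energies and geometries were taken from the neural network potential OrbMol v2. The potential approximates ωB97M-V/def2-TZVPD. Electronic energies were corrected by a small network trained on like steps at the potential's target DFT level. Counting starts at the starting minimum, in gas-phase electronic energy; at the start of the path the molecules lie together as one complex.

How high is the climb? The calculation gives us an 11.8 kcal/mol barrier. The blind guess of 14.0 kcal/mol for the barrier turned out 2.2 kcal/mol too high. Across the step as a whole we have a reaction energy of -14.9 kcal/mol from start to end of the path, the products lying together as one complex. The barrier starts from one conformer and arrangement of the partners, and a lower one may exist.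

What of the proton? We write down an O8-H8 distance of 1.00 Å at the path's start. Beside it we set an O8-H8 distance of 1.34 Å at the saddle and an H8-O7 distance of 1.11 Å at the saddle, then an H8-O7 distance of 0.98 Å at the end of the path. The Wiberg bond orders were computed with GFN2-xTB. For the same proton we note O8-H8 with a bond order of 0.26 in the transition structure and H8-O7 with a bond order of 0.56. On the acetate we add C6-O7 with a bond order of 1.26.

Now the acetyl carbon and its ring nitrogen. We mark a C4-N2 distance of 1.47 Å at the reactant end. Beside it go C4-N2 with a bond order of 0.79 at the saddle and a C4-N2 distance of 1.53 Å in the transition structure. The guess of 1.80 Å for C4-N2 lay 0.27 Å too long.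

The oxygen side of this carbon remains. On the right of the board we have O8-C4 of length 1.36 Å at the path's product end. Beside that we write O8-C4 with a bond order of 0.41 at the saddle point and an O8-C4 distance of 1.87 Å in the transition state. The guess of 1.72 Å for O8-C4 proved 0.15 Å too short. Electronic energies hold no zero-point energy, and a hydrogen moves in this step. At the end of this path the imidazole has left the carbon; a shallow tetrahedral adduct on the way is not ruled out at the reference level.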